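`N[C:1](=[O:6])[C:9]1(O)C[CH2:4]1.[H][H]`

The reactant is a three-membered ring with two substituents on one carbon. C9 carries a hydroxyl group and the carbonyl carbon C1 of an amide, so C1, with its amide nitrogen and O6, stands next to the ring. C4 is a ring methylene bonded to C9, and a further methylene closes the ring. The partner is dihydrogen, with its atoms Ha and Hb. The reaction as drawn is `N[C:1](=[O:6])[C:9]1(O)C[CH2:4]1.[H][H]>>N/[C:1]([OH:6])=[C:9](\O)C[CH3:4]`.

Hb goes to C4 and Ha goes to O6, so C4-Hb and O6-Ha are new bonds, while Ha-Hb and C4-C9 break. C1-O6 drops to a single bond and C1-C9 rises to a double bond. The ring is lost, and C9 ends up with an ethyl chain. The reacting atoms form a ring of six atoms at the transition state: C4, Hb, Ha, O6, C1 and C9.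

From these structures the forecaster reasoned that a thermal addition of dihydrogen should be costly, since its bond is strong and nonpolar. It thought that the opening of the ring should help, and it expected the amide nitrogen and the hydroxyl on C9 to lower the cost somewhat. The forecaster argued that the hydrogen molecule should polarize, with Ha protic toward O6 and Hb hydride-like toward C4. It expected Ha-Hb to change earlier than O6-Ha. The forecaster judged that the transition state should lie near the middle of the path, since the reaction should be roughly thermoneutral. It pictured the hydrogen transfers running ahead of a lagging ring opening, and it expected a path in two stages.

To follow the path, the energies need a common footing: unless something else is named, an energy here is an electronic energy at B3LYP-D3(BJ)/def2-SVP in the gas phase, and a barrier is counted from the complex of the two partners. Charges are IAO charges and bond orders are Wiberg bond orders in the IAO basis. The bonds to look at are C4-Hb, O6-Ha, Ha-Hb and C4-C9. 1% into the stretch of the path in which the bonds change, the electronic energy at B3LYP-D3(BJ)/def2-SVP in the gas phase stands at 23.7 kcal/mol above the complex of the two partners; C4-Hb is 2.71 Å long (bond order 0.00), O6-Ha is 2.14 Å long (0.02), Ha-Hb is 0.76 Å long (0.97), C4-C9 is 1.81 Å long (0.77).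

Where does the transition state lie? The transition state lies at 73% of the stretch of the path in which the bonds change. On its position, the blind forecast that the transition state would be central does not hold: judged by how far the bond changes have come at the transition state, 38% on average (under 40% early, over 60% late), the transition state is early; the per cent of the stretch says where it lies on the way, which is another measure.

At the saddle point the calculation gives a 73.2 kcal/mol barrier in electronic energy above the complex of the two partners at ωB97M-V/def2-TZVP//B3LYP-D3(BJ)/def2-SVP in the gas phase. The geometry's own level gives a 61.6 kcal/mol barrier in electronic energy above the complex of the two partners at B3LYP-D3(BJ)/def2-SVP in the gas phase. The blind forecast of 52.0 kcal/mol for the barrier in electronic energy above the complex of the two partners at B3LYP-D3(BJ)/def2-SVP in the gas phase lies 9.6 kcal/mol under the calculated value.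

Do the bonds change together or one after the other? Along the path C4-C9 changes before Ha-Hb, and along the path C4-Hb and O6-Ha change together. In terms of position on the path, C4-C9 is half changed at 61% of the stretch of the path in which the bonds change, and Ha-Hb is half changed at 80% of that stretch. The forecaster's picture of the hydrogen transfers running ahead of a lagging ring opening does not hold: the ring opening leads. The blind forecast that Ha-Hb would change before O6-Ha along the path does not hold: along the path Ha-Hb and O6-Ha change together. As for the form of the path as a whole, the forecast that the path would run in two stages does not hold: the path runs in one stage.

The same four bonds, C4-Hb, O6-Ha, Ha-Hb and C4-C9, come up once more at the next point. 75% into the stretch of the path in which the bonds change, the electronic energy at B3LYP-D3(BJ)/def2-SVP in the gas phase stands at 61.4 kcal/mol above the complex of the two partners; C4-Hb is 1.66 Å long (bond order 0.32), O6-Ha is 1.54 Å long (0.24), Ha-Hb is 0.90 Å long (0.61), C4-C9 is 2.20 Å long (0.31). At 75% of that stretch the path is not yet at its end: the energy there lies 75.1 kcal/mol above the minimum at the product end of the path. The step shows a reaction energy in electronic energy between the minima at the two ends of the path at B3LYP-D3(BJ)/def2-SVP in the gas phase that comes to -13.7 kcal/mol. At this level and between these minima, the step is more downhill than the roughly thermoneutral reaction that the forecaster expected.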